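Take the four-membered ring on the left of `O=[C:1]1[CH:7]=[C:6](C(F)(F)F)[C@@H:5]1Oc1ccccc1>>O=[C:1]=[CH:7]/[C:6](C(F)(F)F)=[CH:5]/Oc1ccccc1` and look at what sits on it. Start at C1: it is the carbonyl carbon, with its oxygen doubly bonded and two ring neighbours, C7 and C5. What is on C5? A phenoxy group, joined through its oxygen, and one hydrogen, so C5 is the saturated carbon of the ring and a stereocentre as drawn. C6 is the next atom round; it carries the trifluoromethyl group and no hydrogen. C7 lies between C6 and C1 and carries one hydrogen. The double bond of the ring joins C7 and C6.

Now read the right-hand side. Which atoms are still joined? Follow the chain: oxygen, C1, C7, C6, C5, then the phenoxy oxygen. That is an open chain, and the link between C1 and C5 is gone. So C1-C5 breaks, and no bond forms between atoms that were apart. What becomes of the other ring bonds? C1-C7 rises to a double bond, which leaves C1 doubly bonded to both its oxygen and C7. C7-C6 drops to a single bond. C6-C5 rises to a double bond, and the phenoxy group now sits on a doubly bonded carbon. The bonds to the phenoxy group, the trifluoromethyl group and the carbonyl oxygen stay as drawn on both sides. Neither side carries a formal charge, and the two species are isomers: one molecule goes in, one comes out. How high is the pass between them?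

Energies are electronic, at B3LYP-D3(BJ)/def2-SVP; the barrier is counted from the minimum at the reactant end of the path; each number in a solvent rests on single points at the gas-phase geometries and is set against the gas phase; 0.5 kcal/mol or less counts as about the same. The calculation finds a barrier of 21.1 kcal/mol in the gas phase for the opening of this ring. In the conductor-like model acetonitrile raises the barrier by 1.0 kcal/mol and toluene raises it by 0.5 kcal/mol: the second counts as about the same as in the gas phase. In SMD acetonitrile raises the barrier by 1.5 kcal/mol and toluene raises it by 1.0 kcal/mol. For each solvent the two continuum models, the conductor-like one and SMD, give barriers within 0.5 kcal/mol of each other. By charge is meant the IAO charge. The labelled atoms are C1, the carbonyl carbon, C7, which bears the hydrogen, C6, which bears the trifluoromethyl group, and C5, which bears the phenoxy group; at them C1-C5 breaks, C1-C7 and C6-C5 rise to double bonds, and C7-C6 drops to a single bond. The labelled atoms bear about as much charge, whatever its sign, at the transition state as at the reactant end of the path. In every 100 steps computed alike whose labelled atoms bear about as much charge, signs aside, at the transition state, acetonitrile in the conductor-like model lowers the barrier in 51, raises it in 16 and leaves it about the same in 33: this step belongs to the 16 with the higher barrier; in SMD acetonitrile raises this step's barrier.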